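`C=C([C:3](N)=[C:7]=[CH2:9])[NH:4]C`

An amino group sits on C3 of the reactant, and N4, which bears one hydrogen and one methyl group, sits on the neighbouring carbon, which also carries a terminal methylene: `C=C([C:3](N)=[C:7]=[CH2:9])[NH:4]C>>C=C1[C-:3](N)[C:7](=[CH2:9])[NH+:4]1C`. This step is classed by the bonds that change in it: a carbon-nitrogen bond forms and a carbon-carbon double bond becomes a single bond; the other members are steps that start from one molecule, taken from a public data set and computed anew, that share this pattern. For the class it counts which bonds change and which of them share an atom, nothing else in the molecule; no member has more than 10 non-hydrogen atoms. The reactant is an open chain with two unsaturated units: an allene, in which C7 is the central carbon, double-bonded to C3 and to the terminal methylene carbon C9, and the methylene double bond on the carbon that links C3 to N4. C7 bears neither a hydrogen nor a heteroatom. Along the chain, N4 and C7 are separated by two atoms, the linking carbon and C3. In the step, the bond N4-C7 forms and C7-C3 drops to a single bond. The product holds a four-membered ring of N4, C7, C3 and the linking carbon. N4 now bears four bonds, to its hydrogen, its methyl group, the linking carbon and C7, and carries a formal positive charge. C3 carries a formal negative charge beside its amino group, at the corner of the ring opposite N4, and C7 now joins N4, C3 and C9, which stands outside the ring as a methylene. Both barriers are electronic energies in the gas phase, counted from the minimum at the reactant end of the path, on geometries from B3LYP-D3(BJ)/def2-SVP. At B3LYP/def2-SVP this step's barrier is 38.4 kcal/mol, at B3LYP-D3(BJ)/def2-SVP 38.0 kcal/mol: a move by -0.4 kcal/mol. Of its class 96 steps are computed alike: for them that move has a median of -0.4 kcal/mol, and eight of ten lie between -1.3 kcal/mol and +0.4 kcal/mol: this step lies inside that span. In the median the class hardly moves, by -0.4 kcal/mol: what matters is the allowance; the barrier at B3LYP-D3(BJ)/def2-SVP of a next step computed alike is estimated by its barrier at B3LYP/def2-SVP with the class's median added, give or take 0.9 kcal/mol: it held in eight of ten or more of these steps. This step itself: 38.4 kcal/mol at B3LYP/def2-SVP against 38.0 kcal/mol at B3LYP-D3(BJ)/def2-SVP, 0.4 kcal/mol apart; with the median added 38.0 kcal/mol, 0.0 kcal/mol apart: within the allowance. This step belongs to the 96 steps counted.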